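`F[C:3]1=[CH:7][C@H:8]2O[C@@H:6]1[CH:9]=[CH:2]2>>F[C:3]#[CH:7].o1[cH:8][cH:2][cH:9][cH:6]1`

`CC(=O)c1ccc([C:3]2=[CH:7][C@@H:8]3O[C@H:6]2[CH:9]=[CH:2]3)cc1>>CC(=O)c1ccc([C:3]#[CH:7])cc1.o1[cH:8][cH:2][cH:9][cH:6]1`

Read from left to right, both reactions drawn here are of one class: each is a retro-Diels-Alder loss of an alkyne from a 7-oxanorbornadiene to a furan.

Same core in both the fluoro member and the 4-acetylphenyl member: a six-membered carbon ring running C3, C7, C8, C2, C9, C6, with one oxygen bridging C6 and C8. That bridge makes two five-membered rings, which share the oxygen, C6 and C8. The bicycle holds two double bonds, C3-C7 and C2-C9. The oxygen stays bonded to C6 and C8 from one side of the reaction to the other.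

Two bonds break, C8-C7 and C6-C3, and no bond forms between atoms that start apart. The breaks release the two-carbon unit C3-C7, which rises to a triple bond. What remains is a five-membered ring of the oxygen, C6, C9, C2 and C8: C8-C2 and C9-C6 each rise to a double bond, and C2-C9 drops to a single bond.

The one change is the group on C3, and C3 is itself a reacting atom, losing its bond to C6. In the fluoro member that group is a single fluorine atom. In the 4-acetylphenyl member it is a benzene ring bonded to C3 through one ring carbon, with an acetyl group on the ring carbon opposite. C7 carries a hydrogen in both. Each member gives the furan `c1ccoc1` plus its own alkyne: `C#CF` from the fluoro member, `C#Cc1ccc(C(C)=O)cc1` from the 4-acetylphenyl member.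

No lower barrier is named where the two lie within 1.0 kcal/mol; the geometries come from B3LYP-D3(BJ)/def2-SVP for both levels; the numbers compared are electronic energies in the gas phase; for either member a barrier is the height above the reactant at its lowest located minimum.

The barriers at B3LYP-D3(BJ)/def2-SVP are 43.5 kcal/mol for the fluoro member and 34.4 kcal/mol for the 4-acetylphenyl member: the 4-acetylphenyl member has the lower barrier, by 9.1 kcal/mol.

The fluoro member's barrier stands at 50.0 kcal/mol and the 4-acetylphenyl member's at 42.0 kcal/mol at ωB97M-V/def2-TZVP: the two lie 8.0 kcal/mol apart, and the 4-acetylphenyl member has the lower barrier.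

Going from B3LYP-D3(BJ)/def2-SVP to ωB97M-V/def2-TZVP, the barrier of the fluoro member moves by +6.5 kcal/mol, that of the 4-acetylphenyl member by +7.6 kcal/mol; the gap between the two, counted as the 4-acetylphenyl member's barrier less the fluoro member's, changes from -9.1 kcal/mol to -8.0 kcal/mol, by 1.1 kcal/mol.

For the 202 pairs counted in this class, which 157 reactions make up, a gap moves by 0.4 kcal/mol in the median where a barrier moves by 5.6 kcal/mol (sizes alone), and by 0.9 kcal/mol or less in eight pairs of ten; of the 95 pairs whose gap is called at B3LYP-D3(BJ)/def2-SVP, the order at ωB97M-V/def2-TZVP is the same in 73, the reverse in none and too close to call in 22; this pair is one of those counted.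

When a further pair of the class is taken up, take the gap at B3LYP-D3(BJ)/def2-SVP as the estimate of the gap at ωB97M-V/def2-TZVP, usually to within 0.9 kcal/mol; a single barrier is another matter: its median move, 5.6 kcal/mol, is at least twice the gap's, 0.4 kcal/mol; these numbers are on the change of level alone, not on how true either level is.

For this pair the gap's move is 1.1 kcal/mol: beyond the 0.9 kcal/mol that covers eight cases of ten; the pair's order holds: the 4-acetylphenyl member has the lower barrier at B3LYP-D3(BJ)/def2-SVP and at ωB97M-V/def2-TZVP.

How often such an estimate holds was counted on some computed cases of the class; for further cases it may hold less often.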